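`O=[C:2]=[CH:8]Cl.CC(C)(C)[CH:5]=[O:3]`

Groups at the reacting atoms, as drawn: chlorine and one hydrogen on C8 of the ketene, a tert-butyl group and one hydrogen on C5 of the aldehyde: `O=[C:2]=[CH:8]Cl.CC(C)(C)[CH:5]=[O:3]>>CC(C)(C)[C@H:5]1[C@H:8](Cl)[C:2](=O)[O:3]1`. The step drawn here, read from left to right, is a [2+2] cycloaddition of a ketene with a carbonyl compound to a beta-lactone.

The ketene is chloroketene, a short chain in which a terminal oxygen is double-bonded to C2 and C2 is double-bonded to C8. C2 bears nothing else; its two neighbours are that oxygen and C8. The chlorine stands one atom away from C2. The aldehyde is pivalaldehyde: C5 is double-bonded to O3, and the carbon next to C5 carries three methyl groups and no hydrogen. O3 has C5 as its one neighbour. Neither molecule carries a charge, and neither has a ring.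

Each molecule brings one reacting double bond, C8-C2 in the ketene and C5-O3 in the aldehyde. The pairing across the two molecules is C8 with C5 and C2 with O3. Two bonds form, C8-C5 and C2-O3. C8-C2 drops to a single bond, and C5-O3 drops to a single bond. Every atom of both molecules ends up in the product, `CC(C)(C)[C@H:5]1[C@H:8](Cl)[C:2](=O)[O:3]1`.

New in the product is a four-membered ring of three carbons and one oxygen. C2 now bears O3 as well as its double-bonded oxygen, C8 bears C5 beside its chlorine and hydrogen, and C5 bears C8 beside its tert-butyl group and hydrogen. The drawing fixes the configuration at both C5 and C8.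

Geometries from B3LYP-D3(BJ)/def2-SVP; on them electronic energies in the gas phase, barriers from the separated molecules. This step's barrier reads 11.7 kcal/mol at B3LYP-D3(BJ)/def2-SVP and 15.9 kcal/mol at ωB97M-V/def2-TZVP, a move by +4.2 kcal/mol. Among the 357 steps of its class computed alike the median move is +4.8 kcal/mol; between +3.5 kcal/mol and +6.6 kcal/mol lie eight of ten: this step lies inside that span. A next step of this class computed alike: its barrier at B3LYP-D3(BJ)/def2-SVP plus the class's median, give or take 1.8 kcal/mol, is what to expect at ωB97M-V/def2-TZVP: it held in eight of ten or more of these steps. This step's own sum, 16.5 kcal/mol, misses its barrier at ωB97M-V/def2-TZVP by 0.6 kcal/mol: within the allowance.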